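In `C[C:9](=[O:5])[CH-:1][N+:4]#[C:3]C1OCCO1>>C[c:9]1[o:5][c:3](C2OCCO2)[n:4][cH:1]1` one bond has to be made, C3-O5, and none has to be broken. The step drawn here, read from left to right, is a ring closure of a C-acyl nitrile ylide to an oxazole. The reactant `C[C:9](=[O:5])[CH-:1][N+:4]#[C:3]C1OCCO1` carries an acetyl group whose carbonyl carbon C9 bears a methyl group and the double bond to O5. C9 is joined to C1, a carbon with one hydrogen and a formal negative charge. C1 is bonded to N4, which bears the formal positive charge and a triple bond to C3. C3 carries the only ring of the reactant, a five-membered dioxolane attached through the carbon between its two oxygens. O5, C9, C1, N4 and C3 make up an open chain of five atoms, and the new bond C3-O5 joins its ends. In the product `C[c:9]1[cH:1][n:4][c:3](C2OCCO2)[o:5]1` that bond closes a five-membered oxazole ring, and the formal charges are gone. In an alternating drawing of this ring, C9-O5 drops to a single bond, C1-C9 rises to a double bond, and C3-N4 is a double bond. The ring bears the dioxolane on C3, the methyl group on C9 and the hydrogen on C1. Gas phase, electronic energies, barriers from the reactant at its lowest located minimum; the geometries come from B3LYP-D3(BJ)/def2-SVP. This step's barrier is 3.4 kcal/mol at M06-2X/def2-TZVP and 1.6 kcal/mol at ωB97M-V/def2-TZVP: it moves by -1.8 kcal/mol. The median move among 53 steps of its class computed alike is -1.9 kcal/mol; the middle eight tenths reach from -3.2 kcal/mol to -1.3 kcal/mol: this step lies inside that span. The class's median added to the barrier at M06-2X/def2-TZVP estimates the barrier at ωB97M-V/def2-TZVP for a next step computed alike, 1.3 kcal/mol being the allowance: eight of ten or more of the counted steps lay inside. Taken as it is, this step's barrier at M06-2X/def2-TZVP misses the one at ωB97M-V/def2-TZVP by 1.8 kcal/mol; the sum comes to 1.5 kcal/mol with the median, 0.1 kcal/mol away: within the allowance. This step belongs to the 53 steps counted.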